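Study notes on one step: `C[S@:6](=[O:5])[C:8]1([CH:7]2CCC2)CCC1>>C[S:6][OH:5].C1C[C:8](=[C:7]2CCC2)C1`.

On seeing these structures the forecaster thought of one motion. The forecaster pictured O5 reaching across to H7 while C8-S6 loosened. It reasoned that the cycle of S6, O5, H7, C7 and C8 would carry the system to the two products in a single move.

As drawn, from left to right, this step is a sulfoxide syn elimination.

Before any number, here is what the drawing gives me. The reactant `C[S@:6](=[O:5])[C:8]1([CH:7]2CCC2)CCC1` holds two four-membered rings joined by a single bond. S6 carries a methyl group and O5, and it sits on C8. C8 has no hydrogen, and its neighbour C7 carries H7. The bonds that must change are plain from the two sides: H7-O5 forms, H7-C7 breaks, C8-S6 breaks, S6-O5 drops to a single bond, and C7-C8 rises to a double bond.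

Back to the forecaster's line of thought. The forecaster reasoned that nothing charged would form. It expected the electrons to move around the cycle. The forecaster argued that the barrier would be set mostly by how much C8-S6 must stretch and how far H7 must migrate. It reasoned that the substitution should help. The forecaster thought that the carbon-sulfur bond on C8 would be of a weaker kind and that the emerging double bond would be tetrasubstituted. It expected the four-membered rings to keep H7 close to O5. It also expected those rings to resist the flattening that the new double bond demands. The forecaster judged the gain moderate and concluded that the barrier should sit somewhat below that of a simple alkyl sulfoxide. For the saddle point, the forecaster expected C8-S6 to be stretched past bonding range but still uncleaved. It expected H7 to stand between C7 and O5. The forecaster concluded that breaking and making would have come equally far and that the transition state would sit centrally along the path.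

Now the calculation, and first the question of how high the climb is. Energies are given in electronic energy at ωB97M-V/def2-TZVP//B3LYP-D3(BJ)/def2-SVP in the gas phase and a barrier is counted from the minimum at the reactant end of the path, unless something else is named. For this step the calculation gives a barrier that comes to 38.5 kcal/mol above the minimum at the reactant end of the path, in electronic energy at ωB97M-V/def2-TZVP//B3LYP-D3(BJ)/def2-SVP in the gas phase. The blind forecast of 30.0 kcal/mol for the barrier in electronic energy above the minimum at the reactant end of the path at ωB97M-V/def2-TZVP//B3LYP-D3(BJ)/def2-SVP in the gas phase came out 8.5 kcal/mol too low. Computed, the same path also carries a reaction energy of 13.0 kcal/mol between the minima at the two ends of the path, in electronic energy at ωB97M-V/def2-TZVP//B3LYP-D3(BJ)/def2-SVP in the gas phase.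

Next come the lengths, starting with the migrating hydrogen. Along the path one meets an H7-C7 distance of 1.10 Å at the reactant end of the path and then an H7-C7 distance of 1.29 Å at the transition state. The forecast of 1.35 Å for H7-C7 came out 0.06 Å too long, which counts as a hit. On the oxygen side, the optimised structure has an H7-O5 distance of 1.30 Å, and then comes an H7-O5 distance of 0.98 Å at the product end of the path.

The carbon-sulfur bond is the other length to check. The path opens with a C8-S6 distance of 1.87 Å at the reactant end of the path and then reaches a C8-S6 distance of 2.53 Å at the transition state. The forecast of 2.45 Å for C8-S6 came out 0.08 Å too short, which counts as a hit.

To get at the look of the transition state, a convention comes first: bond orders are Wiberg bond orders in the IAO basis and charges are IAO charges, at B3LYP-D3(BJ)/def2-SVP. The sulfur atom carries a charge of 1.02 e on S6 at the reactant end of the path and then a charge of 0.58 e on S6 at the transition state. The oxygen atom carries a charge of -0.88 e on O5 at the reactant end of the path and then a charge of -0.70 e on O5 at the transition state.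

On to the bonds themselves. The transition state has H7-C7 with a bond order of 0.49, H7-O5 with a bond order of 0.39 and C8-S6 with a bond order of 0.33. The bond order of H7-C7 at the transition state, 0.49, is larger than that of C8-S6, 0.33. The new double bond appears as C7-C8 with a bond order of 1.32 at the transition state. The path runs in one stage, and along the path H7-C7 and H7-O5 change together.

How far has each bond come? H7-C7 has made 48% of its change in bond order at the transition state, and H7-O5 has made 47% of its change in bond order. C8-S6 has made 59% of its change in bond order. On average the three forming and breaking bonds stand at 51% of their change in bond order. On the position of the saddle point along the path: the blind forecast that the transition state would be central holds: the saddle point is central.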